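In `COC[C:9](=[O:3])/[CH:7]=[C:8](/C)[O:5][C:6](C)=O>>COC/[C:9]([O:3][C:6](C)=O)=[CH:7]/[C:8](C)=[O:5]`, a methoxymethyl group and a doubly bonded oxygen, O3, sit on C9, a ketone carbon. C9 is joined to C7, which bears one hydrogen and stands in a carbon-carbon double bond to C8. C8 carries a methyl group and the single-bonded oxygen O5, and O5 is bonded to C6, the carbonyl carbon of an acetyl group. C6 bears a methyl group and its own doubly bonded oxygen. The reactant is an enol acetate whose alkene carbon C7 also bears the ketone carbon C9. Three carbons, C9, C7 and C8, separate the oxygens O3 and O5. In the reaction the acetyl group passes from one of these oxygens to the other: O3-C6 forms and O5-C6 breaks. Along the chain between them, O3-C9 drops to a single bond, C9-C7 rises to a double bond, C7-C8 drops to a single bond and C8-O5 rises to a double bond. The product is an enol acetate again: the acetyl group is on O3, and C8 is now a ketone carbon. Of this reaction's class 38 reactions are computed by us and summarised on a card (the numbers of one class's reactions, counted together); each is, as drawn, a 1,5-shift of an acyl group between the two oxygens of an enol ester of a 1,3-dicarbonyl compound; without exception they start from an enol formate, acetate or other ester formed at the acetyl group of a 1,3-diketone, or an enol acetate formed at the formyl group of a 3-oxoaldehyde; each holds 9 to 13 non-hydrogen atoms in all. A barrier counts from the minimum at the reactant end of the path; all energies are electronic, at ωB97M-V/def2-TZVP//B3LYP-D3(BJ)/def2-SVP in the gas phase. The barriers on the card centre on a median of 14.3 kcal/mol and, for eight of ten, stay between 11.6 kcal/mol and 15.7 kcal/mol. With each member left out in turn, the median of the others misses its barrier by 1.5 kcal/mol on the mean and comes within two kcal/mol for 71% of them. For this reaction, left out of the count, the card says 14.3 kcal/mol. For this reaction the calculation gives a barrier of 15.0 kcal/mol. This barrier lies inside the span in which eight of ten of the card's barriers lie. At 0.7 kcal/mol too low, the estimate's miss is smaller than the card's mean error of 1.5 kcal/mol. At the saddle point, O3-C6 spans 1.67 Å to 1.77 Å over the card's middle eight tenths, is estimated at 1.74 Å and calculated at 1.74 Å; O5-C6 spans 1.67 Å to 1.78 Å over the card's middle eight tenths, is estimated at 1.74 Å and calculated at 1.76 Å.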